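Let us start with what is on the board. The first partner is the nitrone `C1CC1[N+:4](=[CH2:7])[O-:3]`. Its reacting unit is the chain O3, N4, C7. O3 carries the formal negative charge and N4 the formal positive charge. N4 also bears a cyclopropyl group, and C7 is a bare methylene end with two hydrogens on it. The second partner is the alkyne `C[C:9]#[C:1]c1ccc(Cl)cc1`. Its two triple-bonded carbons carry different groups: C1 bears a chlorophenyl ring with the chlorine para to the alkyne, and C9 bears a methyl group.

Now the fork. The chain can lay itself across the triple bond in two ways, and each way makes two new bonds. We write path 1 as `C1CC1[N+:4](=[CH2:7])[O-:3].C[C:9]#[C:1]c1ccc(Cl)cc1>>C[C:9]1=[C:1](c2ccc(Cl)cc2)[O:3][N:4](C2CC2)[CH2:7]1`. Here C7-C9 forms and O3-C1 forms, which puts the oxygen on the ring-bearing carbon and the methylene on the methyl-bearing carbon. We write path 2 as `C1CC1[N+:4](=[CH2:7])[O-:3].C[C:9]#[C:1]c1ccc(Cl)cc1>>C[C:9]1=[C:1](c2ccc(Cl)cc2)[CH2:7][N:4](C2CC2)[O:3]1`. Here C7-C1 forms and O3-C9 forms, and the two alkyne carbons have traded partners. The products are `C[C:9]1=[C:1](c2ccc(Cl)cc2)[O:3][N:4](C2CC2)[CH2:7]1` and `C[C:9]1=[C:1](c2ccc(Cl)cc2)[CH2:7][N:4](C2CC2)[O:3]1`. Each is a five-membered ring holding O3, N4, C7 and both alkyne carbons, and the two differ in how these atoms are linked. On both paths C7-N4 drops to a single bond. The triple bond between C1 and C9 becomes a double bond in both drawn products. At the transition state of each path the reacting atoms form a ring of five atoms.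

What might we anticipate from the drawings alone? The forecaster reasoned that the electronics of the alkyne would decide the choice. The forecaster expected that the bond to C7 would lead at the transition state. The forecaster argued that C9 with its methyl group would be a better partner for that bond than C1 with its aryl ring. The forecaster thought that the aryl ring would then be well placed on the carbon bonded to oxygen. The forecaster reasoned that path 2 would lose this electronic matching. The forecaster expected that path 1 would have the lower barrier.

Now for the heights themselves: energies are given in electronic energy at ωB97M-V/def2-TZVP//B3LYP-D3(BJ)/def2-SVP in the gas phase and a barrier is counted from the separated molecules, unless something else is named. The blind forecast that path 1 would have the lower barrier does not hold: the barrier in electronic energy above the separated molecules at ωB97M-V/def2-TZVP//B3LYP-D3(BJ)/def2-SVP in the gas phase on path 1, 15.1 kcal/mol, and that on path 2, 14.2 kcal/mol, are about the same.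

We can put the two values next to each other on the board. The barrier in electronic energy above the separated molecules at ωB97M-V/def2-TZVP//B3LYP-D3(BJ)/def2-SVP in the gas phase of path 2 and that of path 1 lie 0.9 kcal/mol apart, which counts as about the same. Path 2 and path 1 lie too close to name a winner.

With the heights up, we can walk each path to its saddle point and see how the two look. The bond orders are of Wiberg's kind, in the IAO basis and the charges are IAO charges, at B3LYP-D3(BJ)/def2-SVP. The transition state is early in both paths.

Take path 1 and ask how its two new bonds stand in relation to each other. In the optimised structure, at the transition state of path 1, C7-C9 is further along than O3-C1. Path 2 gets the same question. There, C7-C1 and O3-C9 are about equally far along at the transition state of path 2. Put as one number for each path, the synchronicity at the transition state of path 1, 0.75, is smaller than that at the transition state of path 2, 0.97.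

What about the two alkyne carbons? In each pair below we read the carbon that receives C7, then the carbon that receives O3. Path 1 carries -0.06 e on C9 at the transition state of path 1 and -0.02 e on C1. Path 2 carries -0.12 e on C1 at the transition state of path 2 and 0.04 e on C9.

The nitrone's own end of the picture comes next. The two paths are about the same in the mean share of their change in bond order that the two forming bonds have made, the charge on C7 and the charge on O3, all at the transition state.

Let us now look at the two ring products. For this pair, the reaction energy in electronic energy between the separate, relaxed molecules of the two sides at ωB97M-V/def2-TZVP//B3LYP-D3(BJ)/def2-SVP in the gas phase on path 1, -49.0 kcal/mol, is higher than that on path 2, -51.1 kcal/mol.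

To finish, we take the same two saddle points in a second reading: the barrier in electronic energy above the separated molecules at B3LYP-D3(BJ)/def2-SVP in the gas phase on path 1, 9.7 kcal/mol, and that on path 2, 10.4 kcal/mol, are about the same.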